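A: Start with the ring of `CN1[CH2:5][CH:2]=[C:1](C2CCC2)[CH2:8]1`. The nitrogen carries a methyl group and is bonded to both C5 and C8. From C5 the ring runs on through C2 and C1 to C8 and back to the nitrogen. C2-C1 is the double bond. C1 carries a cyclobutyl group and stands next to C8. C5 bears H5 and C8 bears H8, so the two hydrogens sit on the two ring carbons that flank the nitrogen.

B: And the step you have in mind?

A: The step as drawn is `CN1[CH2:5][CH:2]=[C:1](C2CCC2)[CH2:8]1>>Cn1[cH:5][cH:2][c:1](C2CCC2)[cH:8]1.[H][H]`.

A: The step drawn here, read from left to right, is a loss of dihydrogen from a five-membered ring (a 1,4-elimination across the ring).

B: So which bonds must go, and which must appear?

A: H5-C5 and C8-H8 break, and H5-H8 forms. The ring stays closed throughout the drawn change, and the cyclobutyl group and the methyl group stay where they are.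

B: Suppose you had only these drawings. What would one have guessed about the route?

A: A forecaster looked at just that. The forecaster pictured six electrons shifting in one cyclic motion. It reasoned that such a motion would be allowed thermally. A single stage should then carry the whole path, with no hidden intermediate along the way.

B: And the height of the barrier?

A: The forecaster reasoned that two carbon-hydrogen bonds had to stretch at the same time while the new bond was only partly formed. It thought that this stretching would be the main cost. It argued that the nitrogen lone pair would trim that cost somewhat.

B: The ring is not symmetric, though. The cyclobutyl group stands on one side only. Could that pull the two hydrogens apart in time?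

A: The forecaster judged the ring nearly symmetric about the two hydrogens. The cyclobutyl group might weaken C8-H8 very slightly. It concluded that this effect would be too small to separate the two transfers. It argued that both hydrogens had to converge on the same point between them. Both carbon-hydrogen bonds should therefore break essentially together. The transition state should lie roughly midway between the two ends of the reaction.

B: Good. Now the calculation, and let us walk the path from the reactant end. What are the terms?

A: The level is B3LYP-D3(BJ)/def2-SVP in the gas phase and the energies are given in electronic energy, unless something else is named; a barrier is counted from the minimum at the reactant end of the path. Bond orders are Wiberg bond orders in the IAO basis.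

B: What is there to look at along the climb?

A: At the pair H5 and H8 and at the carbons that carry them: 26% into the stretch of the path in which the bonds change, the electronic energy at B3LYP-D3(BJ)/def2-SVP in the gas phase stands at 43.3 kcal/mol above the minimum at the reactant end of the path; H5-H8 is 1.28 Å long (bond order 0.24), H5-C5 is 1.41 Å long (0.63), C8-H8 is 1.41 Å long (0.63).

B: Next, the top of the climb. Where does it come?

A: The transition state comes at 35% of the stretch of the path in which the bonds change. As for its character, the blind forecast that the transition state would be central holds: judged by how far the bond changes have come, the transition state is central. That saddle point carries a 46.2 kcal/mol barrier in electronic energy above the minimum at the reactant end of the path at B3LYP-D3(BJ)/def2-SVP in the gas phase. Beside it stands a 48.6 kcal/mol barrier in electronic energy above the minimum at the reactant end of the path at ωB97M-V/def2-TZVP//B3LYP-D3(BJ)/def2-SVP in the gas phase. The blind forecast of 42.0 kcal/mol for the barrier in electronic energy above the minimum at the reactant end of the path at B3LYP-D3(BJ)/def2-SVP in the gas phase was 4.2 kcal/mol too low.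

B: Do the two carbon-hydrogen bonds change together, or one after the other?

A: The blind forecast that the two bonds would change together along the path holds: along the path H5-C5 and C8-H8 change together. On the two bonds in turn, H5-C5 is half changed at 36% of the stretch of the path in which the bonds change, and C8-H8 is half changed at 36% of that stretch. At the saddle point itself, H5-C5 and C8-H8 are about equally far along at the transition state.

B: And the new bond between the hydrogens? How does it stand against those two?

A: Along the path H5-C5 and H5-H8 change together, and along the path C8-H8 and H5-H8 change together. For its own course, H5-H8 is half changed at 41% of the stretch of the path in which the bonds change.

B: How many stages does the path have, then?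

A: The blind forecast that the path would run in one stage holds: the path has a single stage.

B: Take me past the saddle point. What do the same three bonds look like there?

A: Look once more at the two hydrogens and their carbons: 49% into the stretch of the path in which the bonds change, the electronic energy at B3LYP-D3(BJ)/def2-SVP in the gas phase stands at 41.7 kcal/mol above the minimum at the reactant end of the path; H5-H8 is 0.91 Å long (bond order 0.64), H5-C5 is 1.65 Å long (0.27), C8-H8 is 1.65 Å long (0.27). The point at 49% of that stretch is not the path's end: its energy stands 37.8 kcal/mol above the minimum at the product end of the path. The calculation gives a 3.9 kcal/mol reaction energy in electronic energy between the minima at the two ends of the path at B3LYP-D3(BJ)/def2-SVP in the gas phase.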